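On seeing the two structures, the forecaster thought of a shift of a vinyl-type carbon from oxygen to carbon within one molecule. The reactant is `C/C=[C:4](/N)[O:1][C:7](N)=[CH2:9]` and the product is `C/C=[C:4](/N)[CH2:9][C:7](N)=[O:1]`. Read off the drawings, C4-O1 breaks and C4-C9 forms. C7-C9, drawn double in the reactant, drops to a single bond in the product, and C7-O1, drawn single in the reactant, rises to a double bond. The four reacting atoms, C4, O1, C7 and C9, make up a ring of four atoms at the transition state. C4 and C7 each carry an amino group.

The forecaster reasoned that a four-centred arrangement would make the migration costly. It reasoned, probably mistakenly, that the amino group on C7 would let the fragment of O1, C7 and C9 take up negative charge once the bond to C4 loosened; that group is a π donor, and the fragment owes this ability mainly to its oxygen. The amino group on C4 was expected to support positive charge at that carbon. The forecaster argued that this push and pull of charge should bring the barrier down, and that the geometry of the small ring would nevertheless keep a hurdle in place. For the geometry, the forecaster pictured a dissociative saddle point, where the carbon-oxygen bond would be largely broken and the carbon-carbon bond would be only partly made. The forecaster judged that the product should be the more stable side, since an amide carbonyl and a new carbon-carbon single bond would replace the enol-ether linkage and a carbon-carbon double bond. That gain was thought to speak against a late transition state, while the dissociative character was thought to speak against a very early one. The forecaster concluded that the transition state would be central, with a stretched breaking bond and a forming bond that would be the longer of the two.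

The geometry comes before the energies. At the saddle point the calculation gives lengths of 2.04 Å for C4-O1 and 2.28 Å for C4-C9 at the transition state. A word on definitions is needed for what the electrons do: charges are IAO charges and bond orders are Wiberg bond orders in the IAO basis, at B3LYP-D3(BJ)/def2-SVP on the data set's geometries. For the two bonds drawn as breaking and forming, the calculation gives a C4-O1 bond order of 0.30 at the transition state and a C4-C9 bond order of 0.33. The two bonds that keep the ring closed show a C7-C9 bond order of 1.25 and a C7-O1 bond order of 1.38. On how far each has come: C4-O1 has made 69% of its change in bond order, and C4-C9 has made 33% of its change in bond order. At the transition state, C4-O1 is further along than C4-C9. Averaged over the pair, the two forming and breaking bonds have made 51% of their change in bond order on average at the transition state. The charges on three of the ring atoms are part of the same picture: the calculation finds C4 with a charge of 0.25 e, C9 with a charge of -0.54 e and O1 with a charge of -0.51 e.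

The energies need their convention: what follows is electronic energy at B3LYP-D3/TZVP in the gas phase wherever nothing else is named, with each barrier counted from the reactant as the data set optimised it on its own. The saddle point and the energies, at B3LYP-D3/TZVP, come from the RGD1 data set, which assigned the saddle point to this reaction with a trained classifier and reports no path followed from it at a DFT level; ours, on the data set's geometries, are the bond orders and charges, at B3LYP-D3(BJ)/def2-SVP. The data set lists this step in the opposite direction: the side told here as the reactant is the one that it lists as the product, and the barrier told here is counted from the data set's own energies of the saddle point and of that side. For the shift from oxygen to carbon the calculation gives a barrier of 47.7 kcal/mol in electronic energy at B3LYP-D3/TZVP in the gas phase (above the reactant as the data set optimised it on its own). Between the two sides it gives a -33.3 kcal/mol reaction energy in electronic energy at B3LYP-D3/TZVP in the gas phase (between the molecules of the two sides, each as the data set optimised it on its own). For the back reaction it gives a reverse barrier of 81.0 kcal/mol in electronic energy at B3LYP-D3/TZVP in the gas phase (above the product as the data set optimised it on its own).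

The verdicts can now be taken item by item. On the height of the barrier: the blind forecast of 33.0 kcal/mol for the barrier in electronic energy at B3LYP-D3/TZVP in the gas phase (above the reactant as the data set optimised it on its own) lies 14.7 kcal/mol under the calculated value. On the position of the saddle point: the blind forecast that the transition state would be central holds: the saddle point is central. On the breaking bond: the blind forecast of 1.95 Å for C4-O1 at the transition state is 0.09 Å shorter than the calculated value and counts as a hit. On the forming bond: the forecast of 2.15 Å for C4-C9 is 0.13 Å shorter than the calculated value and counts as a hit.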